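`FC(F)(F)[n:8]1[n:5][cH:6][n:3][n:2]1>>FC(F)(F)[N-:8][N+:5]#[CH:6].[N:3]#[N:2]`

`c1cncc(-[n:8]2[n:5][cH:6][n:3][n:2]2)c1>>c1cncc([N-:8][N+:5]#[CH:6])c1.[N:3]#[N:2]`

The two reactions drawn here belong to one class: read from left to right, each is a loss of dinitrogen from a 2-substituted tetrazole to a nitrile imine.

What stays the same in both reactions is the five-membered tetrazole ring, built of four nitrogen atoms and one carbon atom. Going round it, N8 is bonded to N5, N5 to C6, C6 to N3, N3 to N2, and N2 back to N8; C6 carries the ring's hydrogen. In the trifluoromethyl member and the 3-pyridyl member alike, two ring bonds break, C6-N3 and N8-N2, and no new bond forms between atoms that were apart. The ring thus opens into two fragments. N2 and N3, which stay bonded to each other, leave as dinitrogen. The other three ring atoms remain a chain, with C6 joined to N5 and N5 to N8. In the drawn nitrile imine, C6 and N5 share a triple bond, N5 bears a formal positive charge and N8 a formal negative charge, and the hydrogen remains on C6. The one group that differs sits directly on N8, a reacting atom that loses a ring bond, and it remains there in the product. In the trifluoromethyl member, N8 bears a carbon carrying three fluorine atoms. In the 3-pyridyl member, N8 bears a carbon of a six-membered pyridine ring, separated from that ring's nitrogen by one carbon atom.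

Both members' barriers are counted from the reactant at its lowest located minimum; the numbers compared are barriers at B3LYP-D3(BJ)/def2-SVP in the gas phase; both kinds of energy are computed on one set of geometries, optimised at B3LYP-D3(BJ)/def2-SVP, with the harmonic frequencies from there; no lower barrier is named where the two lie within 1.0 kcal/mol; 298.15 K and 1 atm, ideal gas, are the conditions of the free energies. The barriers in electronic energy are 33.2 kcal/mol for the trifluoromethyl member and 39.2 kcal/mol for the 3-pyridyl member; between the two lies a gap of 6.0 kcal/mol, the trifluoromethyl member being the lower. In free energy one finds a barrier of 28.6 kcal/mol for the trifluoromethyl member and of 34.2 kcal/mol for the 3-pyridyl member; the trifluoromethyl member's is the lower by 5.6 kcal/mol. Going from electronic energy to free energy, the barrier of the trifluoromethyl member moves by -4.6 kcal/mol, that of the 3-pyridyl member by -5.0 kcal/mol; the gap between the two, counted as the 3-pyridyl member's barrier less the trifluoromethyl member's, changes from +6.0 kcal/mol to +5.6 kcal/mol, by 0.4 kcal/mol. With 46 pairs of 46 reactions of this class counted, the sizes of the moves have these medians: 4.7 kcal/mol for a barrier, 0.2 kcal/mol for a gap; for eight of ten gaps the move is 0.6 kcal/mol or less; 30 of the pairs have a gap that is called in electronic energy: in free energy the order is kept in 25 of these, turned round in none and too close to call in 5; the count takes in this pair too. When a further pair of the class is taken up, the gap in electronic energy carries over to free energy as it is, within 0.6 kcal/mol in eight cases of ten; a single barrier is another matter: its median move, 4.7 kcal/mol, is at least twice the gap's, 0.2 kcal/mol; what is counted is what the change of the kind of energy does to a pair's gap, not the error of the harmonic treatment. This pair's own move of the gap, 0.4 kcal/mol, lies within the 0.6 kcal/mol that covers eight cases of ten; the trifluoromethyl member has the lower barrier in electronic energy and in free energy alike: the order holds.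

How often such an estimate holds was counted on some computed cases of the class; for further cases it may hold less often.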